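Look at what hangs on the reacting atoms in `N#CC[N:5]=[N+:7]=[N-:4].CN(C)[CH:1]=[CH2:8]>>CN(C)[C@@H:1]1[N:5](CC#N)[N:7]=[N:4][CH2:8]1`. The step drawn here, read from left to right, is a 1,3-dipolar cycloaddition of an azide to an alkene. On the left stand two separate molecules. One is a small organic azide, `N#CC[N:5]=[N+:7]=[N-:4]`: a chain of three nitrogens, N5, N7 and N4, with a cyanomethyl group, a methylene carrying a cyano group, on the end nitrogen N5. As drawn, N7 carries the positive formal charge and N4 the negative one. The other is `[CH2:8]=[CH:1]N(C)C`, a two-carbon alkene: the dimethylamino group sits on C1, and C8 is a methylene end. On the right stands one molecule, `CN(C)[C@H:1]1[CH2:8][N:4]=[N:7][N:5]1CC#N`, a five-membered ring of three nitrogens in a row and two carbons. Two bonds form: N5-C1 joins the nitrogen bearing the cyanomethyl group to the carbon bearing the dimethylamino group, and N4-C8 joins the terminal nitrogen of the azide to the methylene end. C1-C8 drops to a single bond, and N5-N7 drops to a single bond as well. The product as drawn carries no formal charges. In the product C1 is a stereocentre, drawn as one of its two mirror forms. The class is one in which two molecules become one; both reaction energies are taken between the separate, relaxed molecules of the two sides, the reactant side's energy being taken off the product side's; geometries, harmonic frequencies and energies are all computed at B3LYP-D3(BJ)/def2-SVP in the gas phase. In electronic energy the reaction energy is -28.1 kcal/mol, with zero-point energy -23.9 kcal/mol: this step's correction comes to +4.2 kcal/mol. The correction is a change in zero-point energy, the energy that every vibration keeps even at absolute zero: two molecules end as one, so free motion has turned into further vibrations, and the product side holds more zero-point energy. Across all classes, over 22,029 computed steps in which two molecules become one (none larger than 28 non-hydrogen atoms), around a median of +4.5 kcal/mol, four in five of the corrections lie from +3.4 kcal/mol to +5.6 kcal/mol; so a step of no known class is estimated by its electronic reaction energy plus 4.5 kcal/mol, with 1.1 kcal/mol as the margin. That margin comes from the classes counted, most of them cycloadditions, and holds less often outside them. Within the class, over 636 counted steps, the correction has its median at +4.0 kcal/mol; +3.6 kcal/mol to +4.5 kcal/mol holds four of five; the step told here stands inside that range. With the class known, add 4.0 kcal/mol to a further step's electronic reaction energy to get the one with zero-point energy, with a margin of 0.5 kcal/mol, that range's farthest reach from its median; a margin here is on the correction alone, not on the reaction energy's own accuracy. Here the rule by the count of molecules yields -23.6 kcal/mol and the calculation -23.9 kcal/mol: a gap of 0.3 kcal/mol, inside that rule's margin of 1.1 kcal/mol. The class's rule yields -28.1 kcal/mol plus 4.0 kcal/mol, that is -24.1 kcal/mol, and leaves 0.2 kcal/mol to the computed -23.9 kcal/mol: inside the class's margin of 0.5 kcal/mol; of the two the class's rule lands nearer.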